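`C[S:2]c1c(F)c(F)c(F)c(F)c1F.C[C:5](=[O:1])[O:7][OH:6]`

How far along its path does the saddle point of this step lie, and where does that place it among the steps of its class?

The sulfur S2 of `C[S:2]c1c(F)c(F)c(F)c(F)c1F` carries two groups, a methyl group and a pentafluorophenyl ring. That ring has six carbons, and five of them carry fluorine. The remaining ring carbon is the one joined to S2, and both ring carbons next to it carry fluorine. The partner is peracetic acid, `C[C:5](=[O:1])[O:7][OH:6]`. Its C5 carries a methyl group, the carbonyl oxygen O1 by a double bond, and O7 by a single bond. O7 is joined to O6, and O6 carries H6. O1 is joined to C5 alone, and O6 is joined to O7 and H6 alone. The atoms that react are thus S2 from the one molecule and O6, O7, C5, O1 and H6 from the other.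

With these labels, the step reads `C[S:2]c1c(F)c(F)c(F)c(F)c1F.C[C:5](=[O:1])[O:7][OH:6]>>C[S@@:2](c1c(F)c(F)c(F)c(F)c1F)=[O:6].C[C:5]([OH:1])=[O:7]`.

As drawn, from left to right, this step is an oxidation of a sulfide or thiophene at sulfur by a peracid.

The two sides of the drawing give the bond changes. S2-O6 forms and joins the sulfur to O6. H6-O1 forms in the same step. O6-H6 breaks. O6-O7 breaks as well. Within the acid part, O7-C5 rises to a double bond and C5-O1 drops to a single bond.

The products carry these changes. In the sulfoxide `C[S@:2](=[O:6])c1c(F)c(F)c(F)c(F)c1F`, O6 is drawn doubly bonded to S2, and S2 has a defined configuration as drawn. The methyl group and the pentafluorophenyl ring stay on S2, and every carbon-fluorine bond stays as it was. The other product is acetic acid, `C[C:5](=[O:7])[OH:1]`. Its C5 keeps the methyl group, O7 is now the carbonyl oxygen, and O1 carries the former H6. So O6 passes from the acid part to the sulfur, while H6 stays with the acid part, on O1 in place of O6.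

Counted from the complex of the two partners, the energies are electronic, at B3LYP-D3(BJ)/def2-SVP in the gas phase; how far a bond has come is measured by the share made of its change in Wiberg bond order from end to end of the path. The barrier comes to 21.1 kcal/mol, the reaction energy to -33.5 kcal/mol. The saddle point has S2-O6 at 2.05 Å (bond order 0.49), H6-O1 at 1.59 Å (bond order 0.17), O6-H6 at 1.02 Å (bond order 0.69) and O6-O7 at 1.89 Å (bond order 0.45). 31%: so far, on the mean, the four forming and breaking bonds have come at the saddle point; over 74 steps of the class, computed alike, the median is 26%, and the middle eight tenths run from 22% to 32%: this step lies at the upper edge of that span, within a point of its end. Up to a reaction energy of -41.7 kcal/mol, their median, these steps make up the more downhill half, with saddle points at a median of 24%; the other half at 28%: in this class the bonds have come less far at the saddle points of the more downhill steps; this step is of the less downhill half. Beside two other classes computed alike, from the most downhill on, each with its median reaction energy and the median of how far the bonds have come at its saddle points: this step's own class, 74 steps: -41.7 kcal/mol, 26%; 32 steps of the kind a Diels-Alder reaction of a 2-pyrone with an alkene: -13.6 kcal/mol, 40%; 68 steps of the kind an ester pyrolysis (syn elimination of an acid from a carboxylic or carbonic ester): +9.2 kcal/mol, 53%. On a next step of this step's class allow for 6 points to either side of the class's median: eight of ten or more of its steps lie within that; less far the more downhill that next step is. Oxidised sulfur needs a larger basis than def2-SVP. With the geometries unchanged, a better level, ωB97M-V/def2-TZVP, gives this step a reaction energy of -45.6 kcal/mol. At ωB97M-V/def2-TZVP the median reaction energy for this step's class would be about -52 kcal/mol in place of -41.7 kcal/mol. At ωB97M-V/def2-TZVP the median reaction energy for the Diels-Alder reaction of a 2-pyrone with an alkene would be about -21 kcal/mol in place of -13.6 kcal/mol.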